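Which bonds have to be made, and which broken, when these two molecules react: `C/[N+:2]([CH2-:8])=[CH:3]\c1ccc(F)cc1.CC(=O)[C:6]#[CH:5]>>CC(=O)[C:6]1=[CH:5][C@H:3](c2ccc(F)cc2)[N:2](C)[CH2:8]1`?

Two bonds form, C3-C5 and C8-C6. No pair of atoms bonded on the left stands apart on the right, so nothing breaks outright. As drawn, from left to right, this step is a 1,3-dipolar cycloaddition of an azomethine ylide to an alkyne.

On the left, the ylide is built on a chain of three atoms, C3, N2 and C8. N2 stands in the middle of that chain, with a positive formal charge and a methyl group. C8 is a methylene end with a negative formal charge. C3, the other end, has a double bond to N2 and bears one hydrogen and a para-fluorophenyl group. Its partner is a small ketone: C5 and C6 are joined by a triple bond, C6 bears the acetyl group, and C5 is the terminal carbon with one hydrogen.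

On the right stands one neutral molecule with a ring of five atoms, in the sequence N2, C3, C5, C6, C8. C3-N2 drops to a single bond. C5-C6, a triple bond in the ketone, is a double bond in the ring. N2 and C8 carry no formal charge in the product. C3 is a stereocentre, drawn as one configuration, with its four bonds going to N2, C5, the aryl ring and hydrogen. The ring nitrogen is an amine nitrogen, and the acetyl group is conjugated to the ring double bond at C6.

A reaction energy is the difference between the separate, relaxed molecules of the two sides; one set of geometries, optimised at B3LYP-D3(BJ)/def2-SVP, serves both levels; electronic energies in the gas phase are used throughout. For this step the calculation gives a reaction energy of -90.1 kcal/mol at B3LYP-D3(BJ)/def2-SVP and of -82.8 kcal/mol at B3LYP-D3(BJ)/def2-TZVP, a shift of +7.3 kcal/mol. Within the class, over 482 counted steps, the median shift is +7.2 kcal/mol, with eight of ten between +5.8 kcal/mol and +8.2 kcal/mol; this step, one of those counted, lies inside that span. Given a further step of the class, add 7.2 kcal/mol to its reaction energy at B3LYP-D3(BJ)/def2-SVP to estimate the one at B3LYP-D3(BJ)/def2-TZVP; the margin is 1.4 kcal/mol, that span's farthest reach from its median; the margin tells how well the one level can stand in for the other in this class, not how accurate either is. On this step: -90.1 kcal/mol plus 7.2 kcal/mol gives -82.9 kcal/mol; the calculation at B3LYP-D3(BJ)/def2-TZVP has -82.8 kcal/mol, 0.1 kcal/mol away, inside the margin. For steps of this kind the more reliable ωB97M-V/def2-TZVP puts the reaction energy about 11 kcal/mol lower than B3LYP-D3(BJ)/def2-TZVP does, which would make it about -94 kcal/mol for this step.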